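Which bonds change in the step `FC(F)(F)[C:7]1=[CH:4][CH2:1][CH2:2]1>>FC(F)(F)[C:7]([CH:4]=[CH2:1])=[CH2:2]`, and how high is its barrier? The trifluoromethyl group sits on C7, one of the two alkene carbons of the four-membered ring, and the other alkene carbon, C4, carries one hydrogen. Next to them stand two methylene groups: C1 is attached to C4, C2 is attached to C7, and C1 and C2 are attached to each other. Going round the ring, one meets C7, C4, C1 and C2, with the double bond between C7 and C4 and single bonds everywhere else.

The product on the right has the same atoms and holds no ring. Its four former ring carbons make up an open chain, C1, C4, C7, C2, with double bonds at both ends of that chain. The trifluoromethyl group is still on C7, now an inner carbon of the chain, and C4 still carries its hydrogen. Each of the two methylene groups ends up as a terminal carbon: C1 on the carbon that carries hydrogen, C2 on the carbon that carries the trifluoromethyl group.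

One bond breaks: C1-C2, between the two methylene carbons, so the ring opens. C1-C4 rises to a double bond, C7-C2 rises to a double bond, and C4-C7 drops to a single bond. No bond appears between atoms that were apart in the reactant: every pair bonded in the product is already bonded on the left. All the change lies in the ring; the bonds to fluorine and hydrogen stay as drawn, and neither side carries a formal charge. A single molecule stands on each side, so the step is an isomerisation. What remains is the height of the barrier for this opening.

Energies are electronic, at B3LYP-D3(BJ)/def2-SVP; the barrier is counted from the minimum at the reactant end of the path; each number in a solvent rests on single points at the gas-phase geometries and is set against the gas phase; 0.5 kcal/mol or less counts as about the same. The calculation finds a barrier of 35.7 kcal/mol in the gas phase for the ring opening. Acetonitrile lowers the barrier by 0.3 kcal/mol in the conductor-like model and raises it by 0.6 kcal/mol in SMD: the first counts as about the same as in the gas phase. Toluene lowers the barrier by 0.2 kcal/mol in the conductor-like model and raises it by 1.0 kcal/mol in SMD: the first counts as about the same as in the gas phase. Acetonitrile and toluene leave the barrier about where the other does, 0.1 kcal/mol apart, both in the conductor-like model. Charges are IAO charges. The labelled atoms are the four ring carbons as drawn, C1, C2, C4 and C7: C1-C2 breaks, C1-C4 and C7-C2 rise to double bonds, and C4-C7 drops to a single bond. Signs aside, the labelled atoms bear about as much charge at the transition state as at the reactant end of the path. Of every 100 steps computed alike whose labelled atoms bear about as much charge, signs aside, at the transition state, acetonitrile in the conductor-like model lowers the barrier in 51, leaves it about the same in 33 and raises it in 16: this step is one of the 33 with about the same barrier; in SMD acetonitrile raises this step's barrier.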